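Student: Which bonds change when the boron group on this cyclopentadiene ring passes to the next ring carbon, and what barrier does the calculation give for it?

Tutor: The groups on the reacting atoms can be read straight off the drawing, `C[B:6](C)[C@H:3]1[CH:9]=[CH:5][CH:1]=[C:8]1c1cccc(C#N)c1>>C[B:6](C)[C@@H:9]1[CH:3]=[C:8](c2cccc(C#N)c2)[CH:1]=[CH:5]1`, where C3 carries the boron atom B6 with its two methyl groups. The step drawn here, read from left to right, is a [1,5]-sigmatropic shift of a boryl group around a cyclopentadiene ring.

The ring of the reactant has five carbons: C3, C9, C5, C1 and C8. C3 is its one saturated ring atom, and besides B6 it bears a hydrogen. B6 is bonded to three carbons: the two methyl carbons and C3. The two ring neighbours of C3 differ. C9 carries a hydrogen, and C8 carries the aryl group, a phenyl ring with a cyano group meta to its link to C8. C5 and C1 each carry a hydrogen. The ring's two double bonds are C9-C5 and C1-C8, joined through the single bond C5-C1.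

Now the changes. The bond B6-C9 forms and B6-C3 breaks, so the boron ends on the ring neighbour that carries a hydrogen, and its two methyl groups remain on it. Around the ring, C9-C5 drops to a single bond and C1-C8 drops to a single bond, while C5-C1 rises to a double bond and C3-C8 rises to a double bond.

In the product, `C[B:6](C)[C@H:9]1[CH:5]=[CH:1][C:8](c2cccc(C#N)c2)=[CH:3]1`, C9 is the saturated ring atom, bearing B6 and a hydrogen. C3, left with its hydrogen, now stands between the boron-bearing carbon and the aryl-bearing carbon, which were direct neighbours in the reactant.

Both barriers are electronic energies in the gas phase, counted from the reactant at its lowest located minimum, on geometries from B3LYP-D3(BJ)/def2-SVP. This step's barrier is 4.5 kcal/mol at B3LYP/def2-SVP and 5.3 kcal/mol at B3LYP-D3(BJ)/def2-SVP: it moves by +0.8 kcal/mol. Over 44 steps of the class, computed alike, that change has a median of +0.1 kcal/mol; its middle eight tenths run from -0.9 kcal/mol to +0.8 kcal/mol: this step lies at the upper edge of that span. Between B3LYP/def2-SVP and B3LYP-D3(BJ)/def2-SVP the class's median move is small, +0.1 kcal/mol: on a next step of this class computed alike it is the allowance that counts: 1.0 kcal/mol around the barrier at B3LYP/def2-SVP with the median added, as in eight of ten or more of these steps. For this step the sum is 4.6 kcal/mol and the barrier at B3LYP-D3(BJ)/def2-SVP 5.3 kcal/mol: 0.7 kcal/mol apart, within the allowance; with nothing added the two barriers lie 0.8 kcal/mol apart; this step is one of the 44 steps counted.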